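The bonds that have to be made and broken in this step, `[H]/N=[C:4]1/[N:6]=[C:8](C)O[C:5]1=C>>C=[C:5]1O[C:8]1(C)[N:6]=[C:4]=N`, are C8-C5, which forms, and C5-C4, which breaks. By its class are meant the steps of two public data sets, computed anew, that share its pattern of bonds formed, broken and changed in order between the same elements. The reactant is a five-membered ring of C4, N6, C8, C5 and one oxygen atom, and that oxygen links C8 to C5. Each of the three ring carbons carries a group outside the ring. C4 bears an exocyclic imine group, a nitrogen that is double-bonded to C4 and carries one hydrogen. C8 bears a methyl group and is double-bonded to N6 within the ring. C5 bears an exocyclic methylene group. C4 is joined by single bonds to N6 and to C5, and N6 carries no substituent. The two carbons to be joined, C8 and C5, are already linked through the ring oxygen; the other way round the ring, N6 and C4 lie between them. As C8-C5 forms and C5-C4 breaks, C4-N6 rises to a double bond and C8-N6 drops to a single bond. At the saddle point the reacting atoms C4, N6, C8 and C5 form a ring of four atoms. The product has a new three-membered ring of C5, C8 and the oxygen, with the methylene group on C5. C8 now bears the methyl group and a single bond to N6. The new open chain is a carbodiimide unit: C4 stands between two double bonds, one to N6 and one to the nitrogen that carries the hydrogen. Barriers from the minimum at the reactant end of the path, in electronic energy, in the gas phase, on geometries optimised at B3LYP-D3(BJ)/def2-SVP. From M06-2X/def2-TZVP to ωB97M-V/def2-TZVP this step's barrier goes from 91.5 kcal/mol to 92.5 kcal/mol: by +1.0 kcal/mol. The class's own record, 135 steps computed alike: a median move of +0.7 kcal/mol, eight of ten from -1.7 kcal/mol to +2.5 kcal/mol: this step lies inside that span. In eight of ten or more of these steps the class's median, added to the barrier at M06-2X/def2-TZVP, gave the barrier at ωB97M-V/def2-TZVP to within 2.4 kcal/mol: on a next step of the class computed alike allow for that much. For this step the sum is 92.2 kcal/mol and the barrier at ωB97M-V/def2-TZVP 92.5 kcal/mol: 0.3 kcal/mol apart, within the allowance; without the median added the miss is 1.0 kcal/mol; this step is one of the 135 steps counted.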